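`[C-:5]#[O+:9]` and `C=[C:3](O)[NH2:4]` are the starting structures of the first reaction. The small one is carbon monoxide: C5 and O9 joined by a triple bond, with a formal negative charge on C5 and a formal positive charge on O9. The other is a two-carbon chain. One end is a methylene end, doubly bonded to C3, and C3 carries a hydroxyl group and an amino group, whose nitrogen is N4. So C3 has three heavy neighbours and no hydrogen. Hydrogens in this structure sit on the methylene end, on the hydroxyl oxygen and on N4; carbon monoxide has none.

`N1OC1[N:1]=[CH2:10]` and `[OH2:11]` are the starting structures of the second reaction. The one with the ring has a three-membered ring of one carbon, one nitrogen and one oxygen. The ring carbon carries N1, and N1 is doubly bonded to C10, a methylene end. None of the three ring atoms has a label. The other starting structure is plain water, O11 with H11 and one further hydrogen. Hydrogens here sit on C10, on the ring carbon, on the ring nitrogen and on O11; N1 has none.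

The first reaction ends as `C=[C:3](O)[C:5](=[O:9])[NH2:4]`. Walking the atoms through: C5-C3 forms, C5-N4 forms and C3-N4 breaks. N4 has moved off C3 and onto C5, and C5 now stands between C3 and N4. C5-O9 is a triple bond in the starting structure and a double bond in the product, and the formal charges on C5 and O9 are gone. New at the end is an amide group, with C5 bearing O9 and N4, attached to C3. The hydroxyl group and the methylene end stay on C3 as drawn, and the carbon-carbon double bond stands in both drawings. The carbon chain of the product is three atoms long: the methylene carbon, C3 and C5. Every hydrogen stays on the atom that carried it. The optimised saddle point has three of the four named atoms in a ring, and a bond that changes lies outside it.

The second reaction ends as `N1OC1[N:1]([OH:11])[CH3:10]`. C10-H11 forms, N1-O11 forms and O11-H11 breaks. C10-N1 drops to a single bond. Water has been split across the carbon-nitrogen double bond: H11 goes to C10, which is now a methyl group, and O11 stays with its other hydrogen as a hydroxyl group on N1. N1 ends with three single bonds, to the ring carbon, to C10 and to O11. No bond of the three-membered ring changes in the drawing. At the saddle point the reacting atoms C10, N1, O11 and H11 form a ring of four atoms.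

Now both reactions side by side, off the drawings alone. Alike: in each a nitrogen gets a new bond, and in each a multiple bond of a starting structure comes out with a lower order in the product. Not alike: the first reaction's new bonds both run to one carbon and its broken bond joins carbon to nitrogen, while the second reaction's new bonds sit on two different atoms and its broken bond joins oxygen to hydrogen. The multiple bond that changes is a triple bond in the first reaction and a double bond in the second. The first reaction has formal charges in a starting structure and none in the product; the second reaction has no formal charges anywhere. A ring stands in the second reaction's drawings and in none of the first reaction's.

For the pair as drawn, in the second reaction a hydrogen is among the atoms whose bonds form or break, in the first reaction none is; both start from two molecules and end as one; the two are paired because their electronic barriers lie within 5.0 kcal/mol, their heavy atoms within three, they share no molecule and are not of one class.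

The level is ωB97M-V/def2-TZVP on geometries from B3LYP-D3(BJ)/def2-SVP in the gas phase throughout; each barrier is counted from the separated molecules. Zero-point and thermal terms come from a frequency calculation at B3LYP-D3(BJ)/def2-SVP, at 298.15 K.

From electronic energy to free energy, the first reaction's barrier in kcal/mol reads 76.1 (electronic energy), 76.3 (zero-point energy added), 75.0 (enthalpy), 86.8 (free energy, harmonic, 1 atm), 84.9 (free energy, low modes after Grimme, 1 M). For the second reaction, in kcal/mol: 81.0 in electronic energy, 79.9 with zero-point energy, 78.4 as an enthalpy, 89.6 as a free energy (harmonic, 1 atm), 87.8 as a free energy (low modes after Grimme, 1 M).

From 1 atm to 1 M both free-energy barriers fall by 1.9 kcal/mol at 298.15 K (RT ln 24.46): in each reaction two molecules become one saddle point. The low modes' treatment after Grimme moves the first reaction's barrier by about 0.0 and the second's by about 0.0 kcal/mol in the last step, apart from the standard state.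

In electronic energy the second reaction's barrier is the higher by 4.9 kcal/mol, in free energy (low modes after Grimme, 1 M) by 2.9 kcal/mol: the gap has shrunk by 2.0 kcal/mol. Zero-point energy gives +1.3, the step to enthalpy +0.2, the step to free energy +0.6 and the last step -0.1 kcal/mol to the first reaction's barrier less the second's; a plus raises the first reaction's barrier against the second's. No other step moves the gap as far as zero-point energy does; in 57 of every 100 pairs of this kind (a hydrogen at the changing bonds in one reaction alone; both from two molecules to one) chosen as this one is, computed alike, in which one step leads at all, the same step leads. With zero-point energy the second reaction's barrier changes by -1.1 and the first reaction's by +0.2 kcal/mol: the lower step is the second reaction's.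

O11-H11 sits in the water of the second reaction as drawn, and C10, at the methylene end of the other starting structure, is where H11 lands.

As drawn, the first reaction starts with five bonds to hydrogen, the second with six. The first reaction has five modes above 2,500 cm-1 in the two separate molecules and five at the saddle point; the second has six and five; in both the first count equals the number of bonds to hydrogen atoms; in the second reaction one bond to hydrogen breaks, O11-H11, and one such mode is missing at the saddle point; in the first reaction none breaks and none is missing. Of the two zero-point steps the modes above 2,500 cm-1 give -0.7 in the first reaction and -5.5 kcal/mol in the second, the lower in the second reaction; all other modes together give +0.9 in the first and +4.4 kcal/mol in the second. In this pair, as in 67 of 100 of its kind, the lower zero-point step is that of the reaction with a hydrogen among the atoms whose bonds form or break; here every pair of the kind is counted, whichever step leads, and only the two zero-point steps are compared. Stretches of bonds to hydrogen make up the modes above 2,500 cm-1; the second reaction's saddle point has one such stretch fewer than the two separate molecules, that of the bond to hydrogen that breaks, and that stretch's zero-point energy comes off the barrier; all other modes together close again 3.5 kcal/mol of the gap of 4.8 kcal/mol that the modes above 2,500 cm-1 put between the two zero-point steps.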